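How high is the barrier for this step? `[Rh+2:6]<-1<-2<-3<-4([O:5]C(=[O:4])C)(<-[cH]5[cH-]4[cH]1[cH]3[cH]25)<-[n:1]1ccccc1-c1nnn(CCCN2c3ccccc3OCC2=O)[cH:3]1>>[Rh+2:6]<-1<-2<-3<-45(<-[n:1]6ccccc6-c6[c:3]5n(CCCN5c7c(OCC5=O)cccc7)nn6)(<-[cH]5[cH]1[cH-]2[cH]4[cH]53)<-[O:5]=C(C)[OH:4]` What happens here is a carbon-hydrogen cleavage at rhodium in which a bound carboxylate takes the hydrogen. At the start Rh6 carries cyclopentadienyl and acetate, and a pyridine ring lends its nitrogen N1 to the metal. The source of both geometries and energies is a neural network potential named OrbMol v2. The acetate is attached through O5 and carries O4 as its carbonyl oxygen. The pyridine bears a five-membered triazole ring, whose carbon C3 carries H3, and a propyl chain runs from a triazole nitrogen to a benzoxazinone. The drawing omits it, but at the start C3 is in contact with Rh6. As drawn, Rh6-C3 and H3-O4 form, and C3-H3 breaks. The whole carries a single positive charge, with no counterion.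

A forecaster was given the drawing, the kind of step and a note on the starting form, and no number. It read the metal as a cationic half-sandwich with a bare ring and an electrophilic centre, and it took the pyridine nitrogen to hold the triazole with C3 beside Rh6 and the acetate placed to reach H3 through O4. With little reorganisation left to do and a C3-H3 bond made acidic by the electron-poor ring, it judged that deprotonation would be easy and the barrier modest. It gave the distant benzoxazinone almost no electronic role. It counted on a strong bond from rhodium to the triazolyl carbon within a five-membered chelate, with acetic acid staying on through its carbonyl oxygen, and it called the step clearly downhill. From that downhill course and the acidic hydrogen it placed the saddle point early to middle, with Rh6 and C3 almost fully joined and the proton roughly midway but still nearer carbon.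

OrbMol v2 approximates ωB97M-V/def2-TZVPD, and a small network trained at that level on like steps corrected the electronic energies. Zero-point energy is missing from the electronic energies, and a hydrogen moves in this step. Counting starts at the starting minimum, in gas-phase electronic energy. The step takes a climb of 6.5 kcal/mol to the saddle point. The barrier comes from a single initial conformer. The barrier starts from the form with one free carboxylate arm, not from the chelate. The guess for the barrier, 10.0 kcal/mol, turned out 3.5 kcal/mol too high. The step ends 11.1 kcal/mol below its start, which leaves 17.6 kcal/mol for the reverse step. For end minus start the guess was -8.0 kcal/mol, 3.1 kcal/mol too high.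

Turning to the geometry, Rh6-C3 is 2.22 Å at the saddle, against 2.54 Å at the start and 2.03 Å at the end. On Rh6-C3 in the transition structure the forecaster named 2.17 Å, which is 0.05 Å too short. Around the metal, Rh6-N1 is 2.10 Å at the start, 2.10 Å in the transition structure and 2.12 Å at the end. On the acetate side, Rh6-O5 moves from 2.03 Å through 2.08 Å at the saddle to 2.15 Å. Within the forming ring, at the saddle point the angle N1-Rh6-C3 is 79°, at the end 78°, and at the saddle point the angle O5-Rh6-C3 comes to 95°. For the moving hydrogen, at the transition state H3-O4 is 1.36 Å, at the end 0.98 Å. The angle C3-H3-O4 measures 170° in the transition structure. C3-H3 is 1.08 Å at the start and 1.28 Å in the transition state. The guess of 1.32 Å for C3-H3 at the saddle point came out 0.04 Å too long.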